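`C[CH:9]=[C:2]=O.C[Si](C)(C)CC[CH:6]=[O:8]`

How does the group on C9 of a ketene affect the barrier of its addition to an aldehyde, and what else changes along with that barrier?

Let us start with the drawings, before any energy comes in. The aldehyde is the same in all four reactions, `C[Si](C)(C)CC[CH:6]=[O:8]`: its carbonyl carbon C6 carries one hydrogen and a two-carbon chain that ends in a trimethylsilyl group, and its carbonyl oxygen is O8. The ketene is the partner that varies. Its central carbon C2 carries only its own oxygen and C9, and C9 carries one hydrogen and the varied group. The methyl member starts from `CC=C=O`, the bromo member from `O=C=CBr`, the chloro member from `O=C=CCl` and the fluoro member from `O=C=CF`. With its reacting atoms labelled, the methyl member is drawn like this: `C[CH:9]=[C:2]=O.C[Si](C)(C)CC[CH:6]=[O:8]>>C[Si](C)(C)CC[C@@H:6]1[C@H:9](C)[C:2](=O)[O:8]1`.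

Now read the changes off that drawing. In every member two bonds form: C9-C6 forms, and C2-O8 forms. C9-C2 drops to a single bond, and C6-O8 drops to a single bond. The product as drawn is a lactone with a four-membered ring. The varied group stands directly on C9, an atom of the new ring, with C2 and C6 as its ring neighbours. As drawn, the members fall into two groups. In the bromo, chloro and fluoro members a halogen atom sits on C9, and in the methyl member a carbon atom sits there. Keep those two groups in mind.

Now look at what one would expect from the structures alone. The forecaster reasoned that negative charge would drift from O8 into the ketene and onto C9. It reasoned that a group able to stabilize that charge should lower the barrier. The forecaster expected that the methyl group would give no help and that its member would have the highest barrier. The forecaster thought that all three halogens would activate C2 by withdrawing through the bond. The forecaster argued that fluorine would partly cancel this by donating back into the ketene pi system. The forecaster judged that chlorine and bromine would disperse negative charge on C9 well and would donate back much less. Bromine was expected to stand slightly ahead of chlorine because of its greater polarizability. The forecaster expected that the barriers would rise from the bromo member through the chloro and fluoro members to the methyl member.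

For the energies that come now, unless something else is named, an energy here is an electronic energy at ωB97M-V/def2-TZVP on geometries from B3LYP-D3(BJ)/def2-SVP in the gas phase, and a barrier is counted from the separated molecules. On the order of the four barriers in the calculation, the blind forecast that the barriers would rise in the order the bromo member, the chloro member, the fluoro member and the methyl member does not hold: in rising order of the barrier in electronic energy above the separated molecules at ωB97M-V/def2-TZVP//B3LYP-D3(BJ)/def2-SVP in the gas phase: the fluoro member, 11.5 kcal/mol; the chloro member, 15.9 kcal/mol; the bromo member, 17.1 kcal/mol; the methyl member, 22.9 kcal/mol. Between those values the calculation spans a range of 11.4 kcal/mol between the lowest and the highest value of the barrier in electronic energy above the separated molecules at ωB97M-V/def2-TZVP//B3LYP-D3(BJ)/def2-SVP in the gas phase in the series. Beside it stands a range of 9.9 kcal/mol between the lowest and the highest value of the barrier in electronic energy above the separated molecules at B3LYP-D3(BJ)/def2-SVP in the gas phase in the series.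

With the barriers in hand, the question worth asking is which other quantity changes from member to member along with them. We take one quantity at a time, beginning at the transition state itself. For what we read there, the charges are IAO charges and the bond orders are of Wiberg's kind, in the IAO basis, at B3LYP-D3(BJ)/def2-SVP. The transition state is early in all four members. Bond by bond the calculation says nothing we need here, and the average will do: the two forming bonds have made 30% of their change in bond order on average at the transition state of the fluoro member, while the two forming bonds have made 34% of their change in bond order on average at the transition state of the chloro member. Turning to the other two, the two forming bonds have made 35% of their change in bond order on average at the transition state of the bromo member, and the two forming bonds have made 36% of their change in bond order on average at the transition state of the methyl member.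

How evenly do the two new bonds change? The optimised structures carry a synchronicity of 0.76 at the transition state of the chloro member and a synchronicity of 0.78 at the transition state of the fluoro member. Beside those stand a synchronicity of 0.79 at the transition state of the bromo member and a synchronicity of 0.84 at the transition state of the methyl member.

Charges offer another view across the members. Start at the carbon that bears the varied group: in rising order of the charge on C9 at the transition state: the bromo member, -0.39 e; the chloro member, -0.34 e; the methyl member, -0.29 e; the fluoro member, -0.04 e. Moving to the central carbon of the ketene, in rising order of the charge on C2 at the transition state: the fluoro member, 0.41 e; the chloro member, 0.44 e, and the methyl member, 0.44 e, and the bromo member, 0.45 e, about the same. For the oxygen of the aldehyde, in rising order of the charge on O8 at the transition state: the methyl member, -0.41 e; the bromo member, -0.38 e, and the fluoro member, -0.38 e, and the chloro member, -0.37 e, about the same.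

Does the charge on C9 go along with the barrier here?

Among the four members, in four of the six pairs that differ in both, the lower barrier in electronic energy above the separated molecules at ωB97M-V/def2-TZVP//B3LYP-D3(BJ)/def2-SVP in the gas phase goes with the less negative charge on C9 at the transition state, in the other two with the more negative: the two do not go one way together.

Now the reaction energies. Comparing the separated molecules of the two sides, in rising order of the reaction energy in electronic energy between the separate, relaxed molecules of the two sides at ωB97M-V/def2-TZVP//B3LYP-D3(BJ)/def2-SVP in the gas phase: the fluoro member, -46.7 kcal/mol; the chloro member, -39.7 kcal/mol; the bromo member, -38.3 kcal/mol; the methyl member, -34.7 kcal/mol.

Does the reaction energy go along with the barrier here?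

Among the four members, the reaction energy between the separate, relaxed molecules of the two sides rises with the barrier in electronic energy above the separated molecules at ωB97M-V/def2-TZVP//B3LYP-D3(BJ)/def2-SVP in the gas phase.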